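`CC(=O)/[CH:4]=[N+:8](/C)[O-:2].C[C:5](C)=[CH:3]C(F)(F)F`

Which number is "the barrier" of the step below, given that one saddle point can be quoted in several ways?

The ring of atoms in which the bonds change holds five atoms, C4, N8, O2, C5 and C3, in the reaction `CC(=O)/[CH:4]=[N+:8](/C)[O-:2].C[C:5](C)=[CH:3]C(F)(F)F>>CC(=O)[C@H:4]1[N:8](C)[O:2][C:5](C)(C)[C@@H:3]1C(F)(F)F`. The step drawn here, read from left to right, is a 1,3-dipolar cycloaddition of a nitrone to an alkene. At the start N8 carries the formal positive charge and O2 the formal negative charge, and both are neutral in the product. C4 bears the carbonyl group, C3 bears the trifluoromethyl group, and C5 bears two methyl groups. The new bonds are C4-C3 and O2-C5. C4-N8 drops to a single bond, and C3-C5 drops to a single bond. The transition state in question is endo, with the carbonyl group on C4 turned s-trans to the reacting C4-N8 double bond.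

Two things are open. How high does this one saddle point stand in each kind of energy? And from which minimum is its height counted?

For the reference value, unless something else is named, barriers are counted from the separated molecules and given in electronic energy, in the gas phase, at ωB97M-V/def2-TZVP//B3LYP-D3(BJ)/def2-SVP. The bare electronic energy of the step then comes out as an 11.3 kcal/mol barrier in electronic energy above the separated molecules at ωB97M-V/def2-TZVP//B3LYP-D3(BJ)/def2-SVP in the gas phase. Zero-point energy is the vibrational energy that a molecule keeps even in its lowest vibrational state. With this term, the calculation finds a 12.5 kcal/mol barrier in electronic energy with zero-point energy above the separated molecules at ωB97M-V/def2-TZVP//B3LYP-D3(BJ)/def2-SVP in the gas phase. Enthalpy comes next, as an 11.9 kcal/mol barrier in enthalpy above the separated molecules at ωB97M-V/def2-TZVP//B3LYP-D3(BJ)/def2-SVP in the gas phase. The move to free energy brings a 26.6 kcal/mol barrier in free energy (harmonic, 1 atm) above the separated molecules at ωB97M-V/def2-TZVP//B3LYP-D3(BJ)/def2-SVP in the gas phase. Now the treatment of the low modes enters, and the step shows a 27.1 kcal/mol barrier in free energy (low modes after Grimme, 1 atm) above the separated molecules at ωB97M-V/def2-TZVP//B3LYP-D3(BJ)/def2-SVP in the gas phase. The standard state is the last setting to change, which leads to a 24.7 kcal/mol barrier in free energy (harmonic, 1 M) above the separated molecules at ωB97M-V/def2-TZVP//B3LYP-D3(BJ)/def2-SVP in the gas phase. Its counterpart with the low modes treated after Grimme is a 25.2 kcal/mol barrier in free energy (low modes after Grimme, 1 M) above the separated molecules at ωB97M-V/def2-TZVP//B3LYP-D3(BJ)/def2-SVP in the gas phase.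

Where does the count begin? The two molecules can start apart, or they can start from the complex that they form. Taking that complex as the zero, the step has an 18.9 kcal/mol barrier in electronic energy above the complex of the two partners at ωB97M-V/def2-TZVP//B3LYP-D3(BJ)/def2-SVP in the gas phase. From the same zero, the free energy profile contains a 22.3 kcal/mol barrier in free energy (harmonic, 1 M) above the complex of the two partners at ωB97M-V/def2-TZVP//B3LYP-D3(BJ)/def2-SVP in the gas phase. Counted from the complex of the two partners the barrier in electronic energy at B3LYP-D3(BJ)/def2-SVP in the gas phase is 10.1 kcal/mol higher than counted from the separated molecules. One caution: in a basis of this size each partner borrows the other's basis functions once the two are close, which lowers the complex and the transition state by a few kcal/mol against the separated molecules (basis-set superposition).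

Where does the step lead? The path has a reaction energy that comes to -26.5 kcal/mol in electronic energy between the minima at the two ends of the path at ωB97M-V/def2-TZVP//B3LYP-D3(BJ)/def2-SVP in the gas phase. The step shows a reaction energy that comes to -19.4 kcal/mol in electronic energy between the minima at the two ends of the path at B3LYP-D3(BJ)/def2-SVP in the gas phase.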